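`C/[C:6]([CH3:2])=[CH:8]/[CH:3]=[N:4]/C1CC1>>C[C:6](=[CH2:2])/[CH:8]=[CH:3]\[NH:4]C1CC1`

`C[Si](C)(C)C/[N:4]=[CH:3]/[CH:8]=[C:6](/C)[CH3:2]>>C[Si](C)(C)C[NH:4]/[CH:3]=[CH:8]\[C:6](C)=[CH2:2]`

As drawn, from left to right, either reaction is a [1,5] sigmatropic shift of hydrogen from a methyl group, cis to the imine carbon and facing the lone pair of nitrogen, to the nitrogen of a 1-azadiene, giving a dienamine.

The single change between the two structures is the group on N4: a cyclopropyl group in the cyclopropyl member, a (trimethylsilyl)methyl group in the (trimethylsilyl)methyl member. A cyclopropyl group is a three-membered carbon ring joined through one ring carbon. The (trimethylsilyl)methyl group joins through a methylene carbon, and that carbon carries a silicon with three methyl groups. Everything else is shared. Each reactant has C3-N4 as a double bond, C3 is joined to C8, and C6-C8 is the other double bond; C6 carries two methyl groups, and C2 is the one holding H2. In both reactions H2-C2 breaks and H2-N4 forms. C2-C6 rises to a double bond, C8-C3 rises to a double bond, C6-C8 drops to a single bond and C3-N4 drops to a single bond. The changed group sits directly on N4, an atom that gains a bond, and it keeps all its own bonds in both reactions. Each product is a dienamine: N4 holds the former H2 and the changed group, C8-C3 is the double bond next to it, and C2 is a terminal methylene on C6, which keeps its other methyl group.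

Either member's barrier starts from the reactant at its lowest located minimum; both levels use one set of geometries, optimised at B3LYP-D3(BJ)/def2-SVP; at 1.0 kcal/mol or less a gap counts as too close to call; all barriers here are electronic energies in the gas phase.

For the cyclopropyl member the barrier at B3LYP-D3(BJ)/def2-SVP is 28.6 kcal/mol, for the (trimethylsilyl)methyl member it is 25.4 kcal/mol; between the two lies a gap of 3.2 kcal/mol, the (trimethylsilyl)methyl member being the lower.

At ωB97M-V/def2-TZVP the barrier is 32.4 kcal/mol for the cyclopropyl member and 28.7 kcal/mol for the (trimethylsilyl)methyl member; between the two lies a gap of 3.7 kcal/mol, the (trimethylsilyl)methyl member being the lower.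

The change from B3LYP-D3(BJ)/def2-SVP to ωB97M-V/def2-TZVP moves the cyclopropyl member's barrier by +3.8 kcal/mol and the (trimethylsilyl)methyl member's by +3.3 kcal/mol; the gap between the two, counted as the (trimethylsilyl)methyl member's barrier less the cyclopropyl member's, changes from -3.2 kcal/mol to -3.7 kcal/mol, by 0.5 kcal/mol.

With 59 pairs of 47 reactions of this class counted, 3.9 kcal/mol is the median size of a barrier's move and 0.3 kcal/mol that of a gap's; eight of ten gaps move by 0.8 kcal/mol or less; of the 44 pairs whose gap is called at B3LYP-D3(BJ)/def2-SVP, the order at ωB97M-V/def2-TZVP is the same in 39, the reverse in none and too close to call in 5; this pair is one of those counted.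

If a further pair of this class is in question, the gap at ωB97M-V/def2-TZVP is estimated as the gap at B3LYP-D3(BJ)/def2-SVP, plus or minus 0.8 kcal/mol in eight cases of ten; a barrier by itself moves by 3.9 kcal/mol in the median, at least twice as far as a gap (0.3 kcal/mol); how true either level is lies outside these numbers.

Here the gap moves by 0.5 kcal/mol, which is within the allowance of 0.8 kcal/mol; the pair's order holds: the (trimethylsilyl)methyl member has the lower barrier at B3LYP-D3(BJ)/def2-SVP and at ωB97M-V/def2-TZVP.

How often such an estimate holds was counted on some computed cases of the class; for further cases it may hold less often.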